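The groups on and next to the reacting atoms stand in the drawn reaction: `C[S@:1](=[O:9])[CH2:3][CH2:7]c1ccncc1>>C[S:1][OH:9].c1cc([CH:7]=[CH2:3])ccn1`. As drawn, from left to right, this step is a sulfoxide syn elimination.

What is the reactant? It is `C[S@:1](=[O:9])[CH2:3][CH2:7]c1ccncc1`, a sulfoxide. S1 carries a methyl group, the oxygen O9 and the methylene carbon C3, and its configuration is drawn as defined. C3 is joined to C7, another methylene carbon. C7 bears a pyridine ring through the ring carbon opposite the nitrogen, and H7 is one of the two hydrogens on C7.

What stands on the product side? There are two separate molecules. One is `[CH2:3]=[CH:7]c1ccncc1`, in which the pyridine ring carries a vinyl group made up of C7 and C3. The other is `C[S:1][OH:9]`, in which S1 bears the methyl group and O9, and O9 bears the former H7.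

Which bonds change? H7 passes from C7 to O9: the H7-C7 bond breaks and the H7-O9 bond forms. The C3-S1 bond breaks. C7-C3 rises to a double bond. The sulfur-oxygen bond, drawn double on the left, is drawn single on the right.

One set of geometries, optimised at B3LYP-D3(BJ)/def2-SVP, serves both levels; electronic energies in the gas phase are used throughout; by reaction energy is meant the difference between the separate, relaxed molecules of the two sides. At B3LYP-D3(BJ)/def2-SVP this step's reaction energy is 11.0 kcal/mol; at ωB97M-V/def2-TZVP it is 18.2 kcal/mol: the reaction energy shifts by +7.2 kcal/mol. Within the class, over 87 counted steps, the median shift is +6.2 kcal/mol, with eight of ten between +4.6 kcal/mol and +7.3 kcal/mol; this step, one of those counted, lies inside that span. Given a further step of the class, the reaction energy at ωB97M-V/def2-TZVP is estimated as the one at B3LYP-D3(BJ)/def2-SVP plus 6.2 kcal/mol, with a margin of 1.6 kcal/mol, as far as that span reaches from the median; it is the shift's spread that the margin measures: how near either level comes to the true value is another matter. Applied to this step, the rule turns 11.0 kcal/mol into 17.2 kcal/mol (plus 6.2 kcal/mol); at ωB97M-V/def2-TZVP the calculation gives 18.2 kcal/mol; the difference, 1.0 kcal/mol, is inside the margin.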